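Let us put both molecules on the board and read what sits where. The first partner is `[H]/[N:4]=[O+:1]\[CH-:8]C(=C)C`. O1 carries the formal positive charge and stands between N4 and C8. N4 is drawn with a double bond to O1 and bears one hydrogen. C8 carries the formal negative charge, has one hydrogen of its own, and is attached to an isopropenyl group, that is, a carbon with a methyl group and a terminal methylene. The second partner is acetaldehyde, `C[CH:7]=O`: C7 is the carbonyl carbon, with a methyl group, the carbonyl oxygen and the hydrogen H7 on it.

The product is `C=C(C)[CH2:8][O:1][NH:4][C:7](C)=O`. Reading across, C7-H7 breaks, C8-H7 forms, and N4-C7 forms. H7 leaves the aldehyde carbon and ends on the carbon that was drawn as the anion, while C7 keeps its methyl group and its oxygen and becomes the carbonyl carbon of an amide bound to N4. In the product the formal charges are gone, and the chain runs from C8 through O1 to N4 to C7.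

What do we want to know? Where do H7, C8, C7 and N4 stand at the reactant end of the path? Where does the transition state lie, and how high is it? Do the three bonds change in separate stages or in a single one? And what is still unfinished near the product end?

Two conventions for the whiteboard. For the energies, unless something else is named, an energy here is an electronic energy at B3LYP-D3(BJ)/def2-SVP in the gas phase, and a barrier is counted from the complex of the two partners. For the bonding, the bond orders are of Wiberg's kind, in the IAO basis and the charges are IAO charges.

We start at the reactant end and look at H7 between its two carbons, and at the gap between N4 and C7: 3% into the stretch of the path in which the bonds change, the electronic energy at B3LYP-D3(BJ)/def2-SVP in the gas phase stands at 15.8 kcal/mol above the complex of the two partners; C8-H7 is 2.00 Å long (bond order 0.06), N4-C7 is 2.40 Å long (0.12), C7-H7 is 1.13 Å long (0.85).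

Next we look for the top of the path. In the calculation, the transition state comes at 30% of the stretch of the path in which the bonds change. The computed climb comes out as a barrier of 21.3 kcal/mol in electronic energy above the complex of the two partners at B3LYP-D3(BJ)/def2-SVP in the gas phase. On the same geometries, the second method yields a barrier of 21.4 kcal/mol in electronic energy above the complex of the two partners at ωB97M-V/def2-TZVP//B3LYP-D3(BJ)/def2-SVP in the gas phase.

How do the three bonds compare at that top? According to the bond orders, at the transition state, C8-H7, N4-C7 and C7-H7 are about equally far along. As for its character, judged by how far the bond changes have come, the transition state is early. On the question of stages, along the path the bonds change in one stage.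

Now we walk on to the product side and look again at where H7 has settled and at how close N4 and C7 have come: 77% into the stretch of the path in which the bonds change, the electronic energy at B3LYP-D3(BJ)/def2-SVP in the gas phase stands at 28.7 kcal/mol below the complex of the two partners; C8-H7 is 1.10 Å long (bond order 0.90), N4-C7 is 1.73 Å long (0.84), C7-H7 is 2.10 Å long (0.03).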